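Let us put the molecule on the board: `O=[N+]([O-])c1ccc(/[CH:8]=[CH:3]/[CH2:5][O:4][CH:2]=[CH2:9])cc1`. Reading along the chain, C8 carries the para-nitrophenyl ring and is doubly bonded to C3. C3 is attached to the methylene carbon C5, and C5 is attached to the ether oxygen O4. On the other side of O4 stands a vinyl group, with C2 next to the oxygen and C9 as its bare methylene end. One end of the chain bears the aryl group and the other bears nothing but hydrogens. The reaction we want to think through is this one: `O=[N+]([O-])c1ccc(/[CH:8]=[CH:3]/[CH2:5][O:4][CH:2]=[CH2:9])cc1>>O=[N+]([O-])c1ccc([C@H:8]([CH2:9][CH:2]=[O:4])[CH:3]=[CH2:5])cc1`.

Comparing the two sides, C9-C8 forms and O4-C5 breaks. In the same step C2-O4 rises to a double bond and C5-C3 rises to a double bond, while C9-C2 drops to a single bond and C3-C8 drops to a single bond. The atoms C9, C2, O4, C5, C3 and C8 make up the ring of six atoms at the transition state. Both routes we have in mind make and break the same bonds. What tells them apart is the name of the path: chair or boat. At the saddle point of the chair path these six atoms lie roughly as in the chair form of cyclohexane, and at that of the boat path roughly as in its boat form. C8 ends up with four different groups on it: as drawn, the chair path ends in `C=C[C@@H](CC=O)c1ccc([N+](=O)[O-])cc1` and the boat path in `C=C[C@H](CC=O)c1ccc([N+](=O)[O-])cc1`. These are mirror images, and since the reactant is achiral, each path gives both.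

Before we look at any number, let us hear the forecast made from the structures alone. The forecaster reasoned that the six atoms would be staggered in the chair and that the aryl group would lie outside the ring. It reasoned that the boat would eclipse the ring edges and bring repulsion between the flagpole positions. The forecaster argued that the aryl group would be pushed toward the vinyl ether part of the ring in the boat. The forecaster expected that the chair path would have the lower barrier; it also guessed how large the gap would be.

Now the energies: the level is ωB97M-V/def2-TZVP//B3LYP-D3(BJ)/def2-SVP in the gas phase, the energies are given in electronic energy and a barrier is counted from the reactant at its lowest located minimum, unless something else is named. On the order of the two paths, the blind forecast that the chair path would have the lower barrier holds: the barrier in electronic energy above the reactant at its lowest located minimum at ωB97M-V/def2-TZVP//B3LYP-D3(BJ)/def2-SVP in the gas phase on the boat path, 38.6 kcal/mol, is higher than that on the chair path, 34.2 kcal/mol. The blind forecast of 5.0 kcal/mol for the gap by which the chair path would lie below the other, both barriers taken in electronic energy above the reactant at its lowest located minimum at ωB97M-V/def2-TZVP//B3LYP-D3(BJ)/def2-SVP in the gas phase, came out 0.6 kcal/mol too large, which counts as a hit.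

Let us write the pair down as a difference: the barrier in electronic energy above the reactant at its lowest located minimum at ωB97M-V/def2-TZVP//B3LYP-D3(BJ)/def2-SVP in the gas phase of the chair path lies 4.4 kcal/mol below that of the boat path. The chair path is favoured over the boat path, of the paths computed. For a second reading of the pair, the barrier in electronic energy above the reactant at its lowest located minimum at B3LYP-D3(BJ)/def2-SVP in the gas phase on the chair path, 29.0 kcal/mol, is lower than that on the boat path, 32.2 kcal/mol. Then we turn to the two products: the reaction energy in electronic energy between the reactant and the product, each at its lowest located minimum at ωB97M-V/def2-TZVP//B3LYP-D3(BJ)/def2-SVP in the gas phase on the boat path, -14.3 kcal/mol, and that on the chair path, -14.3 kcal/mol, are about the same.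

What do the two saddle points look like? We fix our terms before we read them: bond orders are Wiberg bond orders in the IAO basis and charges are IAO charges, at B3LYP-D3(BJ)/def2-SVP. Along the path, the transition state is central in both paths. Take the chair saddle point, where we find 2.38 Å for C9-C8 and 1.99 Å for O4-C5 at the chair transition state. Looking at those two bonds in turn, O4-C5 is further along than C9-C8 at the chair transition state. Now we move to the boat saddle point, which shows 2.46 Å for C9-C8 and 2.05 Å for O4-C5 at the boat transition state. On that path, at the boat transition state, C9-C8 is less advanced than O4-C5.

Next we set the two rings beside each other. For the breaking bond, O4-C5 at the boat transition state, 2.05 Å, is longer than that bond at the chair transition state, 1.99 Å. On the atoms of the ring, the two paths are about the same in the charge on O4, the charge on C5 and the charge on C8, all at the transition state. At the methylene end we read a charge of -0.31 e on C9 at the chair transition state and a charge of -0.33 e on C9 at the boat transition state. For the forming bond, C9-C8 at the boat transition state, 2.46 Å, is longer than that bond at the chair transition state, 2.38 Å.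

Does the C9-C8 distance at the transition state go along with the barrier here?

In this pair the lower barrier in electronic energy above the reactant at its lowest located minimum at ωB97M-V/def2-TZVP//B3LYP-D3(BJ)/def2-SVP in the gas phase goes with the shorter C9-C8 distance at the transition state.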